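The bonds that have to be made and broken can be read from the labelled equation `CC(=O)[N-:3][N+:5](C)=[CH2:8].CS[C:4]#[CH:7]>>CS[C:4]1=[CH:7][N:3](C(C)=O)[N:5](C)[CH2:8]1`. The step drawn here, read from left to right, is a 1,3-dipolar cycloaddition of an azomethine imine to an alkyne. Two new bonds have to be made, C8-C4 and N3-C7, and the equation marks none for breaking outright. C8-N5 drops to a single bond, and C4-C7, a triple bond in the alkyne, is a double bond in the product.

One molecule, `CC(=O)[N-:3][N+:5](C)=[CH2:8]`, brings a chain of three reacting atoms: N3, N5 and C8. N3 carries a formal negative charge and an acetyl group, bonded to it through the carbonyl carbon. N5 stands in the middle of the chain, with a formal positive charge and a methyl group. C8 is a methylene end, with two hydrogens and a double bond to N5. The other molecule, `CS[C:4]#[CH:7]`, is a terminal alkyne and brings two reacting atoms. C4 carries a methylthio group, attached through sulfur, and C7 bears one hydrogen.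

The labels fix the pairing of the ends. The methylene end C8 is joined to C4, the alkyne carbon that holds sulfur, and the anionic nitrogen N3 is joined to C7, the alkyne carbon that holds hydrogen.

The product, `CS[C:4]1=[CH:7][N:3](C(C)=O)[N:5](C)[CH2:8]1`, has a new five-membered ring made up of C4, C7, N3, N5 and C8, and it carries no formal charge. Its two nitrogens stay bonded to each other in the ring, N3 bearing the acetyl group and N5 the methyl group. C8 is now a ring methylene, C7 a ring carbon with one hydrogen, and C4 a ring carbon with the methylthio group.

Both barriers count from the separated molecules, at B3LYP-D3(BJ)/def2-SVP, with geometries and harmonic frequencies of that level, as ideal gases at 298.15 K and 1 atm each; in this class two molecules meet at the saddle point. The Gibbs free energy of activation is the electronic barrier plus the changes in zero-point energy and thermal enthalpy, plus the entropy term, which is minus the temperature times the change in entropy. A correction of +13.6 kcal/mol leads from 4.9 kcal/mol in electronic energy to 18.5 kcal/mol in free energy. Two molecules become one unit at the saddle point, so free motion turns into vibration: the entropy term alone comes to +13.0 kcal/mol. Four in five of 54 counted reactions of the class show a correction from +11.7 kcal/mol to +15.0 kcal/mol, median +13.2 kcal/mol; here it lies inside that range. Among these reactions a correction of +13.2 kcal/mol brought the electronic barrier to the one in free energy, within a margin of 1.8 kcal/mol, in at least four cases in five. 4.9 kcal/mol plus 13.2 kcal/mol makes 18.1 kcal/mol; computed: 18.5 kcal/mol; the gap, 0.4 kcal/mol, lies inside the margin.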